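`COC[C@H:3]1[O:5][O:8][O:7][C@@H:4]1C`

Two bonds have to go: C4-C3 breaks and O8-O5 breaks. I start from `COC[C@H:3]1[O:5][O:8][O:7][C@@H:4]1C`, a five-membered ring made of C3, O5, O8, O7 and C4. Three oxygens sit in a row there, O5, O8 and O7, and the two carbons close the loop. C3 carries the methoxymethyl group. C4 carries the methyl group.

I cut the ring at those two bonds and see what is left. On one side C3 keeps O5, and O5-C3 rises to a double bond. That fragment is `COC[CH:3]=[O:5]`, an aldehyde that still holds the methoxymethyl group. On the other side C4 keeps O7, and O7 keeps O8. C4-O7 rises to a double bond, O7 is drawn with a positive charge and O8 with a negative one. That fragment is `C/[CH:4]=[O+:7]/[O-:8]`. One ring in, two molecules out. No new bond is made between atoms that were apart.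

Now I need energies, and I fix the convention once: energies are given in electronic energy at B3LYP-D3(BJ)/def2-SVP in the gas phase, unless something else is named, and a barrier is counted from the reactant at its lowest located minimum. The saddle point and the minima on both sides were optimised at that level. Every other level is a single point on those structures.

What is open? How high is the barrier at the geometry's own level? What does each of the other levels give for it? And what does each say about the reaction energy?

I take the barriers as one set, level after level: the barrier in electronic energy above the reactant at its lowest located minimum in the gas phase, always with the saddle point and the minima on both sides as optimised at B3LYP-D3(BJ)/def2-SVP, comes to 15.8 kcal/mol at B3LYP-D3(BJ)/def2-SVP, 19.7 kcal/mol at PBE0-D3(BJ)/def2-SVP, 21.2 kcal/mol at ωB97X-D/def2-SVP and 22.4 kcal/mol at ωB97X-D/def2-TZVP.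

Next the reaction energies, in the same order of levels. For the geometry's own level the calculation gives a reaction energy of 4.7 kcal/mol in electronic energy between the separate, relaxed molecules of the two sides at B3LYP-D3(BJ)/def2-SVP in the gas phase. The second level comes out with a reaction energy of 10.7 kcal/mol in electronic energy between the separate, relaxed molecules of the two sides at PBE0-D3(BJ)/def2-SVP//B3LYP-D3(BJ)/def2-SVP in the gas phase. The third level yields a reaction energy of 8.3 kcal/mol in electronic energy between the separate, relaxed molecules of the two sides at ωB97X-D/def2-SVP//B3LYP-D3(BJ)/def2-SVP in the gas phase. With the fourth level I get a reaction energy of 3.8 kcal/mol in electronic energy between the separate, relaxed molecules of the two sides at ωB97X-D/def2-TZVP//B3LYP-D3(BJ)/def2-SVP in the gas phase.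

Now the shifts of the barrier against the geometry's own level. I keep the same order and take one at a time. In electronic energy in the gas phase, the change from B3LYP-D3(BJ)/def2-SVP to PBE0-D3(BJ)/def2-SVP//B3LYP-D3(BJ)/def2-SVP raises the barrier, counted from the reactant at its lowest located minimum, by 3.8 kcal/mol. Then the next name in the row: in electronic energy in the gas phase, the change from B3LYP-D3(BJ)/def2-SVP to ωB97X-D/def2-SVP//B3LYP-D3(BJ)/def2-SVP raises the barrier, counted from the reactant at its lowest located minimum, by 5.4 kcal/mol. And to finish the row, in electronic energy in the gas phase, the change from B3LYP-D3(BJ)/def2-SVP to ωB97X-D/def2-TZVP//B3LYP-D3(BJ)/def2-SVP raises the barrier, counted from the reactant at its lowest located minimum, by 6.5 kcal/mol.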